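Let me start with what is drawn. One partner is `CC/[CH:4]=[N+:3](/C)[O-:5]`. C4 carries an ethyl group and one hydrogen. N3 carries a methyl group and a formal positive charge, and it is bonded to O5, which carries the formal negative charge. The other partner is `COC(=O)O[CH:6]=[CH2:7]`. C6 carries one hydrogen and the methoxycarbonyloxy group, bound through an oxygen. C7 is the methylene end, with two hydrogens. Now I write out the whole step: `CC/[CH:4]=[N+:3](/C)[O-:5].COC(=O)O[CH:6]=[CH2:7]>>CC[C@@H:4]1[N:3](C)[O:5][CH2:7][C@@H:6]1OC(=O)OC`.

The step drawn here, read from left to right, is a 1,3-dipolar cycloaddition of a nitrone to an alkene.

I take the right side apart. C4 now has a bond to C6. O5 now has a bond to C7. That makes two bonds that form, C4-C6 and O5-C7. C4-N3 drops to a single bond. C6-C7 drops to a single bond. N3 and O5 carry no formal charge on that side. The drawn product holds a ring of five atoms. N3 and O5 are neighbours in it. The ethyl group stays on C4, the methoxycarbonyloxy group stays on C6, and the methyl group stays on N3. The transition state I follow is the exo one.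

Now I walk the path from the reactant end, and I fix my terms. Unless something else is named, barriers are counted from the complex of the two partners and given in electronic energy, in the gas phase, at B3LYP-D3(BJ)/def2-SVP. The charges are IAO charges and the bond orders are of Wiberg's kind, in the IAO basis.

How far apart do C4 and C6 stand on the climb, and O5 and C7? At 26% of the stretch of the path in which the bonds change, the electronic energy at B3LYP-D3(BJ)/def2-SVP in the gas phase is 12.5 kcal/mol above the complex of the two partners, with C4-C6 at 2.49 Å (bond order 0.13), O5-C7 at 2.33 Å (0.14).

Where does the transition state lie? The transition state lies at 52% of the stretch of the path in which the bonds change.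

What do C4-C6 and O5-C7 look like there? At 52% of the stretch of the path in which the bonds change, the electronic energy at B3LYP-D3(BJ)/def2-SVP in the gas phase is 18.7 kcal/mol above the complex of the two partners, with C4-C6 at 2.17 Å (bond order 0.40), O5-C7 at 2.06 Å (0.40).

How far have the two forming bonds changed at that saddle point? At the transition state the two forming bonds stand, on average, at 42% of their change in bond order; under 40% counts as early and over 60% as late, so it is central; the per cent of the stretch measures something else, the place on the way.

How high is the climb? The calculation puts it at a barrier of 18.7 kcal/mol above the complex of the two partners, in electronic energy at B3LYP-D3(BJ)/def2-SVP in the gas phase. Beside it stands a barrier of 21.7 kcal/mol above the complex of the two partners, in electronic energy at ωB97M-V/def2-TZVP//B3LYP-D3(BJ)/def2-SVP in the gas phase.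

I commit to the shape of the whole path next. Along the path the bonds change in one stage.

How short are C4-C6 and O5-C7 on the far side of the saddle point? At 98% of the stretch of the path in which the bonds change, the electronic energy at B3LYP-D3(BJ)/def2-SVP in the gas phase is 11.1 kcal/mol below the complex of the two partners, with C4-C6 at 1.66 Å (bond order 0.90), O5-C7 at 1.57 Å (0.89). At 98% of that stretch the path is not yet at its end: the energy there lies 8.9 kcal/mol above the minimum at the product end of the path. The step has a reaction energy that comes to -20.0 kcal/mol between the minima at the two ends of the path, in electronic energy at B3LYP-D3(BJ)/def2-SVP in the gas phase.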